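What can be read off the drawings before any energy is known? The amino member starts from `C=[C:6]([C:3](=O)O)/[C:4](N)=[N:7]/N` and the methyl member from `C=[C:6]([C:3](=O)O)/[C:4](C)=[N:7]/N`. In both, C6 carries the carboxyl carbon C3 and a methylene end, C6 is joined to C4, and C4 is doubly bonded to N7, which bears an amino group of its own. The carboxyl group moves across: C3-C6 breaks and C3-N7 forms. The reacting atoms close a ring of four atoms at the transition state. The group that varies sits on C4, an atom inside that ring that keeps both of its neighbours and lies next to N7 and to C6.

What would one make of this without a computer? The forecaster pictured the step as an attack of N7 on C3 coupled to the departure of C6. It reasoned that an amino group on C4 should make the lone pair on N7 more available and should help C4 carry positive character. The forecaster thought that the methyl group would give only weak donation. The forecaster expected the amino member to have the lower barrier, with a clear gap.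

An energy is needed now, and its convention has to be fixed: what follows is electronic energy at ωB97M-V/def2-TZVP on geometries from B3LYP-D3(BJ)/def2-SVP in the gas phase wherever nothing else is named, with each barrier counted from the minimum at the reactant end of the path. On which member it is: the blind forecast that the amino member would have the lower barrier holds: the barrier in electronic energy above the minimum at the reactant end of the path at ωB97M-V/def2-TZVP//B3LYP-D3(BJ)/def2-SVP in the gas phase for the amino member, 54.0 kcal/mol, is lower than that for the methyl member, 61.1 kcal/mol. The size of the difference is the next thing to know, and here the barrier in electronic energy above the minimum at the reactant end of the path at ωB97M-V/def2-TZVP//B3LYP-D3(BJ)/def2-SVP in the gas phase of the amino member lies 7.1 kcal/mol below that of the methyl member. The blind forecast of 5.0 kcal/mol for the gap by which the amino member would lie below the other, both barriers taken in electronic energy above the minimum at the reactant end of the path at ωB97M-V/def2-TZVP//B3LYP-D3(BJ)/def2-SVP in the gas phase, came out 2.1 kcal/mol too small.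

What do the two saddle points look like? The varied group stands beside N7, and the bond to ask about is C3-N7. In the optimised structures C3-N7 at the transition state of the amino member, 1.49 Å, is shorter than that bond at the transition state of the methyl member, 1.53 Å. The bond on the other side of the ring is C3-C6, and there C3-C6 at the transition state of the amino member, 2.20 Å, is longer than that bond at the transition state of the methyl member, 2.09 Å. How far the bonds have come needs a definition: the bond orders are of Wiberg's kind, in the IAO basis, at B3LYP-D3(BJ)/def2-SVP. By that measure the transition state is late in both members, and the two members are about the same in the mean share of their change in bond order that the two forming and breaking bonds have made and the synchronicity, all at the transition state. Where does each step end? At the product minima the reaction energy in electronic energy between the minima at the two ends of the path at ωB97M-V/def2-TZVP//B3LYP-D3(BJ)/def2-SVP in the gas phase for the methyl member, 16.1 kcal/mol, is lower than that for the amino member, 21.8 kcal/mol.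

Which distance at the transition state goes along with the barrier in this pair?

In this pair the lower barrier in electronic energy above the minimum at the reactant end of the path at ωB97M-V/def2-TZVP//B3LYP-D3(BJ)/def2-SVP in the gas phase goes with the longer C3-C6 distance at the transition state.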